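Read from `[H]/[N:1]=[C:5](\C)[CH:2](N)[O:6]O` to `C[C:5]1([O:6]O)[NH:1][CH:2]1N`, this reaction changes a compact set of bonds. C2-N1 forms and C5-O6 forms, while C2-O6 breaks. The hydroperoxy group leaves C2 and arrives on the neighbouring carbon C5, and the imine nitrogen N1 closes onto C2, so the product holds a ring of three atoms: N1, C2 and C5. C5-N1, drawn double in the reactant, drops to a single bond. N1, C2, C5 and O6 are the reacting atoms, and they form a ring of four atoms at the transition state. Which other reactions change the same bonds?

The class is defined by the bonds that form, break and change their bond order (C2-N1 and C5-O6 form, C2-O6 breaks, and C5-N1 changes its bond order), by one reactant molecule and by the RGD1 data set, computed anew at B3LYP-D3(BJ)/def2-SVP; nothing else is shared by rule. The numbers of the class are counted over 47 of the reactions of this class from the RGD1 data set that we have computed anew, each with a path of our own that joins its two ends.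

How high do such barriers lie? A convention is needed before the answer: barriers are counted from the minimum at the reactant end of the path; unless something else is named they are given in electronic energy, in the gas phase, at ωB97M-V/def2-TZVP//B3LYP-D3(BJ)/def2-SVP. Counted in this way, the collection has a median barrier of the class of 63.2 kcal/mol in electronic energy above the minimum at the reactant end of the path. That median is the anchor. Toward the upper end of the spread stands a 90th-percentile barrier of the class of 82.3 kcal/mol.

What does the card say for the case at hand, before the case itself is looked at? Here the class card's estimate of 64.5 kcal/mol for the barrier in electronic energy above the minimum at the reactant end of the path at ωB97M-V/def2-TZVP//B3LYP-D3(BJ)/def2-SVP in the gas phase, made without this reaction, came out 13.4 kcal/mol too high. How far does the card miss when it is tried on its own entries? The test returns a mean absolute error of 12.3 kcal/mol for the card's own estimate of the barrier in electronic energy (the median of the other members), each member left out in turn.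

What are the energies of this reaction itself? For the migration and ring closure the calculation finds a barrier of 51.1 kcal/mol in electronic energy above the minimum at the reactant end of the path at ωB97M-V/def2-TZVP//B3LYP-D3(BJ)/def2-SVP in the gas phase. Across the whole path, from the open imine to the three-membered ring, it has a reaction energy of 19.1 kcal/mol in electronic energy between the minima at the two ends of the path at ωB97M-V/def2-TZVP//B3LYP-D3(BJ)/def2-SVP in the gas phase.

Where do the three bonds stand at the top of the path? The collection comes before the case. For the nitrogen-carbon closure it has a median C2-N1 length of 2.21 Å at the transition states of the class. For the arriving oxygen it has a median C5-O6 length of 1.72 Å, with a 10th-percentile C5-O6 length of 1.59 Å. For the departing oxygen the upper end of the spread is a 90th-percentile C2-O6 length of 2.28 Å.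

What did the card say for these lengths in this reaction? For the ring closure, the class card's estimate of 2.18 Å for C2-N1 at the transition state, made without this reaction, came out 0.07 Å too short. For the oxygen arriving at C5, the class card's estimate of 1.72 Å for C5-O6 at the transition state, made without this reaction, came out 0.12 Å too long. For the oxygen leaving C2, the class card's estimate of 2.17 Å for C2-O6 at the transition state, made without this reaction, came out 0.08 Å too short. The optimised saddle point itself has 2.25 Å for C2-N1 and 1.60 Å for C5-O6 and 2.25 Å for C2-O6 at the transition state.

O6 sits between its old carbon and its new one; to which does it stand closer? In the optimised structure, C5-O6 at the transition state, 1.60 Å, is shorter than C2-O6, 2.25 Å.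

How far has each bond changed at that point? For this question, bond orders are Wiberg bond orders in the IAO basis, at B3LYP-D3(BJ)/def2-SVP. Of the two bonds at C2, C2-O6 is further along than C2-N1 at the transition state. Of the two bonds at O6, at the transition state, C2-O6 is further along than C5-O6. Of the two new bonds, at the transition state, C2-N1 is less advanced than C5-O6. As to where on the path the top lies, the saddle point is central.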